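`FC(F)(F)[C:3]([CH:8]=[CH2:4])=[CH2:1].O=C1NC(=O)[CH:6]=[CH:2]1`

Six atoms make the ring in which everything happens: C1, C3, C8 and C4 from the diene, C2 and C6 from the dienophile `O=C1[CH:2]=[CH:6]C(=O)N1`. I count the changes. C4-C2 forms and C1-C6 forms, two new bonds. C2-C6 drops to a single bond. C4-C8 drops to a single bond. C3-C1 drops to a single bond. C8-C3 rises to a double bond.

Now the one change. One diene is `[CH2:4]=[CH:8][C:3](=[CH2:1])C(F)(F)F`, with a trifluoromethyl group. The other is `[CH2:4]=[CH:8][C:3](=[CH2:1])C`, with a methyl group. The group sits on C3, and nothing else differs. C3 forms no new bond. It is a ring atom all the same, bonded directly to C1, an atom that gains a bond. C4, the other diene atom that gains one, is joined to C3 through C8.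

I have two questions. Does swapping the group shift the barrier? And does C1-C6, the new bond beside the group, respond differently from C4-C2?

I fix the ground for energies: the level is ωB97M-V/def2-TZVP//B3LYP-D3(BJ)/def2-SVP in the gas phase and the energies are given in electronic energy, unless something else is named; a barrier is counted from the separated molecules. The members are compared by their exo transition states, and the endo ones are left out. I take the barrier question at once: from the methyl member to the trifluoromethyl member the barrier in electronic energy above the separated molecules at ωB97M-V/def2-TZVP//B3LYP-D3(BJ)/def2-SVP in the gas phase goes down by 1.4 kcal/mol, from 15.4 kcal/mol to 14.0 kcal/mol.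

On to the transition states, one member at a time. The charges are IAO charges and the bond orders are of Wiberg's kind, in the IAO basis, at B3LYP-D3(BJ)/def2-SVP. I start with the trifluoromethyl group on C3. Does C1-C6 stand apart from C4-C2 here? At the transition state of the trifluoromethyl member, C1-C6 and C4-C2 are about equally far along. And with the methyl group on C3? C1-C6 and C4-C2 are about equally far along at the transition state of the methyl member. Where on the path do these structures stand? The transition state is early in both members.

Now I set member against member, for the two new bonds and for the charges on their four carbons. The two members are about the same in the share of its change in bond order that C4-C2 has made, the share of its change in bond order that C1-C6 has made, the charge on C4, the charge on C1, the charge on C2 and the charge on C6, all at the transition state.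

Next, the end of the step. The drawn product has a new ring of six atoms, and C8-C3 is its double bond. In the calculation, the reaction energy in electronic energy between the separate, relaxed molecules of the two sides at ωB97M-V/def2-TZVP//B3LYP-D3(BJ)/def2-SVP in the gas phase for the trifluoromethyl member, -51.2 kcal/mol, is lower than that for the methyl member, -49.1 kcal/mol.

I look at the pair of barriers once more. The barrier in electronic energy above the separated molecules at B3LYP-D3(BJ)/def2-SVP in the gas phase for the trifluoromethyl member, 7.4 kcal/mol, is lower than that for the methyl member, 8.8 kcal/mol.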